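The structures as drawn settle the connectivity of this case and leave its energetics open. The diene `C1C[C:5](=[CH2:3])[C:4]1=[CH2:6]` is a four-membered carbocycle in which two adjacent ring atoms, C4 and C5, each carry an exocyclic methylene group: C6 on C4 and C3 on C5. The two remaining ring atoms are plain methylene groups, and neither C3 nor C6 bears a substituent. The other reactant, `CC[C:1](C)=[S:2]`, has its reacting carbon C1 double-bonded to the sulfur atom S2, and C1 carries a methyl group and an ethyl group. All the substitution at the reacting atoms therefore sits on one carbon of the thiocarbonyl unit.

The reaction as drawn is `C1C[C:5](=[CH2:3])[C:4]1=[CH2:6].CC[C:1](C)=[S:2]>>CC[C@@:1]1(C)[CH2:6][C:4]2=[C:5](CC2)[CH2:3][S:2]1`. Two bonds form, C6-C1 and C3-S2. The four carbons of the diene unit and the two atoms of the partner make up a new six-membered ring in `CC[C@@:1]1(C)[CH2:6][C:4]2=[C:5](CC2)[CH2:3][S:2]1`, containing C1, C6, C4, C5, C3 and S2. In the drawn product C4-C5 rises to a double bond, while C6-C4, C5-C3 and C1-S2 each drop to a single bond. The four-membered ring stays in place, fused to the new ring along C4-C5. C1 ends as a stereocentre carrying methyl, ethyl, C6 and S2.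

The fork here is a matter of approach geometry alone. Both paths make the same two bonds and lead to the same product, and they are called endo and exo, with the ethyl group as the reference group. At each transition state the reacting atoms form a ring of six atoms. For the bonds and atoms discussed below, charges are IAO charges and bond orders are Wiberg bond orders in the IAO basis, at B3LYP-D3(BJ)/def2-SVP. Three questions are open. How high is the barrier on each path? How far along the way does each transition state stand? Does anything in the bonds or the charges tell the two apart?

The energies need their convention, and here energies are given in electronic energy at ωB97M-V/def2-TZVP//B3LYP-D3(BJ)/def2-SVP in the gas phase and a barrier is counted from the separated molecules, unless something else is named. Both paths begin from the same pair of separated molecules. For the two transition states, the barrier in electronic energy above the separated molecules at ωB97M-V/def2-TZVP//B3LYP-D3(BJ)/def2-SVP in the gas phase on the endo path, 13.1 kcal/mol, and that on the exo path, 13.2 kcal/mol, are about the same. Set against each other, the barrier in electronic energy above the separated molecules at ωB97M-V/def2-TZVP//B3LYP-D3(BJ)/def2-SVP in the gas phase of the exo path and that of the endo path lie 0.1 kcal/mol apart, which counts as about the same. The verdict on the fork is plain: the endo path and the exo path lie too close to name a winner.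

The position of the saddle points comes next. Along the reaction coordinate, the transition state is early in both paths. At the far end of each path stands the same drawn product, and there the reaction energy in electronic energy between the separate, relaxed molecules of the two sides at ωB97M-V/def2-TZVP//B3LYP-D3(BJ)/def2-SVP in the gas phase on the endo path, -40.1 kcal/mol, and that on the exo path, -40.1 kcal/mol, are about the same.

Do the two forming bonds, C6-C1 and C3-S2, or the charges on the four atoms that join them, distinguish the endo structure from the exo structure? In the calculation, the two paths are about the same in the mean share of their change in bond order that the two forming bonds have made, the charge on C6, the charge on C3, the charge on C1, the charge on S2 and the synchronicity, all at the transition state.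

The same two transition states can also be read at the level of the geometry optimisation, and for them the barrier in electronic energy above the separated molecules at B3LYP-D3(BJ)/def2-SVP in the gas phase on the endo path, 6.2 kcal/mol, and that on the exo path, 6.3 kcal/mol, are about the same.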